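`COc1ccc([C:3]2=[CH:9][S:2][C@@H:5]2C)cc1>>COc1ccc(/[C:3]([CH:9]=[S:2])=[CH:5]\C)cc1`

`C[C@@H:5]1[S:2][CH:9]=[C:3]1CC#N>>C/[CH:5]=[C:3](\CC#N)[CH:9]=[S:2]`

The two reactions shown share their class: either one, taken from left to right as drawn, is a four-electron ring opening of a 2H-thiete.

Both the 4-methoxyphenyl member and the cyanomethyl member share one core on the left-hand side and one skeleton on the right-hand side. The left-hand side of each is a four-membered ring with one sulfur and three carbons. In that ring S2 is bonded to C9 and C5, C9 carries a hydrogen and a double bond to C3, and C5 carries the methyl group and a single bond to C3. The right-hand side of each is an open chain: S2 at one end, then C9, C3 and C5, with the methyl group on C5. S2-C5 breaks, and the ring is open. S2-C9 rises to a double bond, which gives the right-hand side a carbon-sulfur double bond at the chain end. C3-C5 also rises to a double bond, and C9-C3 drops to a single bond. The one group changed sits on C3 on both sides, and C3 is itself an atom whose bonds change. In the 4-methoxyphenyl member a carbon of the aromatic ring is attached to C3. In the cyanomethyl member a methylene carbon is attached to C3, with the cyano group on that methylene.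

Only the level changes; the reaction energies stay electronic and in the gas phase; one definition serves both members: right-hand side less left-hand side, taken between the reactant and the product, each at its lowest located minimum; a difference of 1.0 kcal/mol or less is too close to call; above that, the lower reaction energy is the more negative or less positive one; structures are not part of the comparison: reactants and products are those optimised at B3LYP-D3(BJ)/def2-SVP for both levels.

Taken at M06-2X/def2-TZVP, the reaction energy is -0.6 kcal/mol in the 4-methoxyphenyl member's case and -4.9 kcal/mol in the cyanomethyl member's, so that the cyanomethyl member lies 4.3 kcal/mol lower.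

At ωB97M-V/def2-TZVP, -0.1 kcal/mol is computed as the reaction energy of the 4-methoxyphenyl member, -3.7 kcal/mol as that of the cyanomethyl member, so that the cyanomethyl member lies 3.6 kcal/mol lower.

The difference, the cyanomethyl member's reaction energy less the 4-methoxyphenyl member's, is itself a reaction energy: that of a formal exchange, the cyanomethyl member's reaction run forwards and the 4-methoxyphenyl member's run backwards.

Between M06-2X/def2-TZVP and ωB97M-V/def2-TZVP the shifts in reaction energy are +0.5 kcal/mol for the 4-methoxyphenyl member, +1.2 kcal/mol for the cyanomethyl member; with its sign, the difference is -4.3 kcal/mol before and -3.6 kcal/mol after the change, 0.7 kcal/mol apart.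

Within the class (120 counted pairs from 97 reactions), by size, reaction energies shift by 1.4 kcal/mol in the median and differences change by 0.4 kcal/mol; eight in ten differences change by no more than 0.7 kcal/mol; for the 87 pairs that can be ranked at M06-2X/def2-TZVP, the ranking at ωB97M-V/def2-TZVP is the same in 84, reversed in none and too close to call in 3; this pair was itself counted for the class.

Looking ahead to the next pair of this class, carry the difference at M06-2X/def2-TZVP over unchanged; eight times out of ten the difference at ωB97M-V/def2-TZVP lies within 0.7 kcal/mol of that; the ranking is kept in 84 of 87 ranked pairs; a difference changes by 0.4 kcal/mol in the median, a reaction energy on its own shifts by 1.4 kcal/mol: at least twice as much; whether either level is right in itself, these counts do not say.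

In this pair the difference changes by 0.7 kcal/mol, within the rule's 0.7 kcal/mol; the cyanomethyl member stays the lower member, at M06-2X/def2-TZVP and at ωB97M-V/def2-TZVP.

How often such an estimate holds was counted on some computed cases of the class; for further cases it may hold less often.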